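`FC(F)(F)[C:7]1=[CH:3]CCC[C@H:8]1[N:4]=[N+:6]=[N-:9]`

Exam question: for the azide below, which bonds change, in what sequence, and how high is the barrier?

The ring as drawn has six carbon atoms. C7 carries the trifluoromethyl group and is doubly bonded to C3, which carries one hydrogen. On its other side C7 is singly bonded to C8, a stereocentre that carries one hydrogen and the azide chain. That chain is attached through N4, with N6 in the middle and N9 at its free end. N6 bears the formal positive charge and N9 the formal negative charge. Three methylene carbons link C3 back to C8.

The reaction as drawn is `FC(F)(F)[C:7]1=[CH:3]CCC[C@H:8]1[N:4]=[N+:6]=[N-:9]>>FC(F)(F)[C:7]1=[CH:8]CCC[C@@H:3]1[N:9]=[N+:6]=[N-:4]`.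

The step drawn here, read from left to right, is a [3,3]-sigmatropic shift of an allylic azide (Winstein rearrangement).

The two sides of this step are mirror images of one molecule, which a drawing without stereo marks does not show: the step is degenerate.

Comparing the two sides, N9 is bonded to C3 in the product and N4 is free of C8, with the formal negative charge now on N4. So N9-C3 forms and N4-C8 breaks. C7-C3 drops to a single bond and C8-C7 rises to a double bond. The trifluoromethyl group stays on C7 on both sides, and C3 is the new stereocentre.

To follow these atoms along the path, two conventions are needed. For the energies, barriers are counted from the minimum at the reactant end of the path; unless something else is named they are given in electronic energy, in the gas phase, at B3LYP-D3(BJ)/def2-SVP. Bond orders are Wiberg bond orders in the IAO basis.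

Take the pair N9-C3 and N4-C8: at 25% of the stretch of the path in which the bonds change the electronic energy at B3LYP-D3(BJ)/def2-SVP in the gas phase is 19.4 kcal/mol above the minimum at the reactant end of the path, with N9-C3 at 2.42 Å (bond order 0.12), N4-C8 at 1.81 Å (0.63).

Do these two bonds change together or one after the other? Along the path N4-C8 changes before N9-C3. N4-C8 is half changed at 38% of the stretch of the path in which the bonds change. N9-C3 is half changed at 62% of that stretch. Along the path the bonds change in one stage.

Where does the transition state lie? The transition state lies at 50% of the stretch of the path in which the bonds change.

How far have N9-C3 and N4-C8 got at that saddle point? The two forming and breaking bonds have made 50% of their change in bond order at the transition state, on average: by that measure (under 40% early, over 60% late) it is central; where it lies on the way, in per cent of the stretch, is another measure.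

The climb to the transition state comes out as a 25.4 kcal/mol barrier in electronic energy above the minimum at the reactant end of the path at B3LYP-D3(BJ)/def2-SVP in the gas phase. The second figure for it is a 27.7 kcal/mol barrier in electronic energy above the minimum at the reactant end of the path at ωB97M-V/def2-TZVP//B3LYP-D3(BJ)/def2-SVP in the gas phase.

Then consider C3 and C8 once more, each with its nitrogen: at 75% of the stretch of the path in which the bonds change the electronic energy at B3LYP-D3(BJ)/def2-SVP in the gas phase is 19.4 kcal/mol above the minimum at the reactant end of the path, with N9-C3 at 1.81 Å (bond order 0.63), N4-C8 at 2.42 Å (0.12).

The point at 75% of that stretch is not the path's end: its energy stands 19.4 kcal/mol above the minimum at the product end of the path.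

The step has a reaction energy in electronic energy between the minima at the two ends of the path at B3LYP-D3(BJ)/def2-SVP in the gas phase that comes to 0.0 kcal/mol.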